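In the step `[N-:9]=[N+:3]=[O:2].C/[CH:4]=[CH:6]/C1CCC1>>C[C@@H:4]1[O:2][N:3]=[N:9][C@H:6]1C1CCC1`, each alkene carbon carries one hydrogen and one substituent: a methyl group sits on C4 and a cyclobutyl group on C6, and the two groups are drawn trans across the C4-C6 double bond. As drawn, from left to right, this step is a 1,3-dipolar cycloaddition of nitrous oxide to an alkene. The other molecule on the left is a chain of three atoms, N9, N3 and O2, with N3 doubly bonded to each of its neighbours; N3 bears a formal positive charge and the end atom N9 a formal negative charge. The right side holds one neutral molecule, a five-membered ring running C4, O2, N3, N9, C6 and back to C4. Its double bond lies between N3 and N9. On the product side, O2-C4 is a new bond, joining the oxygen end of the chain to the carbon that bears the methyl group. N9-C6 is the second new bond, joining the nitrogen end to the carbon that bears the cyclobutyl group. O2-N3 drops to a single bond. C4-C6 drops to a single bond. C4 and C6 are each drawn as a stereocentre with a defined configuration. The geometries come from B3LYP-D3(BJ)/def2-SVP and stay the same at both levels; electronic energies in the gas phase are used throughout; by reaction energy is meant the difference between the separate, relaxed molecules of the two sides. For this step the calculation gives a reaction energy of -12.5 kcal/mol at M06-2X/def2-TZVP and of -14.7 kcal/mol at ωB97M-V/def2-TZVP, a shift of -2.2 kcal/mol. For this class (284 counted steps), the shift has its median at -2.3 kcal/mol; -2.9 kcal/mol to -1.8 kcal/mol holds eight of ten; this step is among those counted and lies inside that span. As to a further step of the class, take 2.3 kcal/mol off the value at M06-2X/def2-TZVP, and the result estimates that step's reaction energy at ωB97M-V/def2-TZVP, allowing 0.6 kcal/mol, that span's farthest reach from its median; what the margin covers is the shift's spread among the counted steps, not the error of either level. On this step: -12.5 kcal/mol less 2.3 kcal/mol gives -14.8 kcal/mol; the calculation at ωB97M-V/def2-TZVP has -14.7 kcal/mol; the two values lie 0.1 kcal/mol apart, inside the margin; without the median shift the two values lie 2.2 kcal/mol apart.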